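`CS(=O)(=O)/[CH:5]=[CH:2]/[CH:9]=[CH2:3].C[C:6](C(=O)C(F)(F)F)=[CH2:4]`

A methylsulfonyl group sits on C5, one end of a four-carbon chain with two double bonds, and the other end of that chain, C3, is a bare methylene. On the second molecule, C6 bears a methyl group and a trifluoroacetyl group, and C4 is an unsubstituted methylene end. The reaction as drawn is `CS(=O)(=O)/[CH:5]=[CH:2]/[CH:9]=[CH2:3].C[C:6](C(=O)C(F)(F)F)=[CH2:4]>>CS(=O)(=O)[C@H:5]1[CH:2]=[CH:9][CH2:3][C@@:6](C)(C(=O)C(F)(F)F)[CH2:4]1`. The bonds C3-C6 and C5-C4 form and close a six-membered ring. C9-C2 rises to a double bond, C3-C9 drops to a single bond, C2-C5 drops to a single bond and C6-C4 drops to a single bond. The step drawn here, read from left to right, is a Diels-Alder reaction.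

From these structures alone, what should the climb cost? The forecaster reasoned that both partners were electron-poor. It thought the methyl group on C6 would only partly compensate. A weaker orbital match should then push the barrier above that of a plain butadiene and ethylene pair. Bond formation at the quaternary carbon C6 should add a further cost. For the overall energy, the forecaster reasoned that turning two pi bonds into two sigma bonds would be strongly downhill. The new quaternary centre and the lost conjugation of the trifluoroacetyl group should trim that slightly.

For everything below, the level is ωB97M-V/def2-TZVP//B3LYP-D3(BJ)/def2-SVP in the gas phase, the energies are given in electronic energy and a barrier is counted from the separated molecules, unless something else is named. The calculation finds a barrier of 16.1 kcal/mol in electronic energy above the separated molecules at ωB97M-V/def2-TZVP//B3LYP-D3(BJ)/def2-SVP in the gas phase. The blind forecast of 23.0 kcal/mol for the barrier in electronic energy above the separated molecules at ωB97M-V/def2-TZVP//B3LYP-D3(BJ)/def2-SVP in the gas phase lies 6.9 kcal/mol over the calculated value.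

The same saddle point can also be quoted as a barrier of 18.8 kcal/mol in electronic energy above the complex of the two partners at ωB97M-V/def2-TZVP//B3LYP-D3(BJ)/def2-SVP in the gas phase.

The method can be varied too, while the structures stay in place. With the saddle point and the minima on both sides kept as optimised at B3LYP-D3(BJ)/def2-SVP, the barrier in electronic energy above the separated molecules in the gas phase comes to 6.3 kcal/mol at B3LYP-D3(BJ)/def2-SVP, 12.6 kcal/mol at M06-2X/6-311+G(d,p), 11.0 kcal/mol at PBE0-D3(BJ)/def2-TZVP, 17.5 kcal/mol at ωB97X-D/def2-TZVP and 16.1 kcal/mol at ωB97M-V/def2-TZVP. Each of these values can also be set against the level that produced the geometries. With B3LYP-D3(BJ)/def2-SVP as the reference, M06-2X/6-311+G(d,p)//B3LYP-D3(BJ)/def2-SVP gives a barrier, counted from the separated molecules, that is 6.3 kcal/mol higher, in electronic energy in the gas phase. With B3LYP-D3(BJ)/def2-SVP as the reference, PBE0-D3(BJ)/def2-TZVP//B3LYP-D3(BJ)/def2-SVP gives a barrier, counted from the separated molecules, that is 4.7 kcal/mol higher, in electronic energy in the gas phase. With B3LYP-D3(BJ)/def2-SVP as the reference, ωB97X-D/def2-TZVP//B3LYP-D3(BJ)/def2-SVP gives a barrier, counted from the separated molecules, that is 11.2 kcal/mol higher, in electronic energy in the gas phase.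

The last variation concerns the surroundings of the molecules. At B3LYP-D3(BJ)/def2-SVP, in electronic energy, a conductor-like polarizable continuum model of acetonitrile in place of the gas phase moves the barrier, counted from the separated molecules, by 0.0 kcal/mol: the two values count as about the same. At B3LYP-D3(BJ)/def2-SVP, in electronic energy, the SMD (solvation model based on density) continuum model of acetonitrile in place of the gas phase moves the barrier, counted from the separated molecules, by 0.6 kcal/mol: the two values count as about the same. At B3LYP-D3(BJ)/def2-SVP, in electronic energy, a conductor-like polarizable continuum model of toluene in place of the gas phase moves the barrier, counted from the separated molecules, by 0.1 kcal/mol: the two values count as about the same. At B3LYP-D3(BJ)/def2-SVP, in electronic energy, the SMD (solvation model based on density) continuum model of toluene in place of the gas phase moves the barrier, counted from the separated molecules, by 0.4 kcal/mol: the two values count as about the same.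

What remains is where the step leads. The path ends with a -35.4 kcal/mol reaction energy in electronic energy between the minima at the two ends of the path at ωB97M-V/def2-TZVP//B3LYP-D3(BJ)/def2-SVP in the gas phase. The geometry's own level returns a -31.0 kcal/mol reaction energy in electronic energy between the minima at the two ends of the path at B3LYP-D3(BJ)/def2-SVP in the gas phase. The calculation also yields a -44.0 kcal/mol reaction energy in electronic energy between the separate, relaxed molecules of the two sides at ωB97M-V/def2-TZVP//B3LYP-D3(BJ)/def2-SVP in the gas phase. Concerning the overall energy of the step, the blind forecast of -38.0 kcal/mol for the reaction energy in electronic energy between the separate, relaxed molecules of the two sides at ωB97M-V/def2-TZVP//B3LYP-D3(BJ)/def2-SVP in the gas phase lies 6.0 kcal/mol over the calculated value.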